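Two bonds have to be made in `N#CC[N:1]=[N+:2]=[N-:9].CN(C)[CH:3]=[CH2:6]>>CN(C)[C@H:3]1[N:9]=[N:2][N:1](CC#N)[CH2:6]1`, N1-C6 and N9-C3, while N1-N2 and C6-C3 each drop to a single bond. As drawn, from left to right, this step is a 1,3-dipolar cycloaddition of an azide to an alkene.

What is the molecule on the left? It is an azide, a chain of three nitrogens, N1, N2 and N9, with N1 double-bonded to N2 and N2 double-bonded to N9. As drawn, N2 has a formal positive charge, N9 has a formal negative charge, and N1 is neutral. N1 also carries a cyanomethyl group, a methylene carbon with the cyano group on it. That cyano group is in none of the bonds that change.

And the partner? It is an alkene of two carbons, joined by the double bond C6-C3. C3 carries one hydrogen and a dimethylamino group, whose nitrogen bears two methyl groups. C6 is a methylene end with two hydrogens.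

You now have two unlike ends on each molecule, so which end meets which? N1, the nitrogen with the cyanomethyl group, joins C6, the methylene end. N9, the bare terminal nitrogen, joins C3, the carbon with the dimethylamino group.

What about N2-N9? It is drawn as a double bond in the azide and again in the product.

What is new in the product is a ring of five atoms, closed by N1-C6 and N9-C3, with no formal charge on any nitrogen. On that ring, C3 is a stereocentre, drawn in one configuration, and it holds the dimethylamino group, while N1 holds the cyanomethyl group.

Both barriers count from the separated molecules, at B3LYP-D3(BJ)/def2-SVP, with geometries and harmonic frequencies of that level, as ideal gases at 298.15 K and 1 atm each; in this class two molecules meet at the saddle point. Added here are the changes in zero-point energy and thermal enthalpy and the entropy term, which is minus the temperature times the change in entropy. In electronic energy 13.3 kcal/mol, in free energy 27.1 kcal/mol: this reaction's correction comes to +13.8 kcal/mol. The entropy term alone comes to +13.3 kcal/mol: at the saddle point two molecules move as one unit, and free motion has turned into vibration. 470 reactions counted for the class: a median correction of +13.9 kcal/mol, four in five between +12.9 kcal/mol and +15.1 kcal/mol; here it lies inside that range. A margin of 1.2 kcal/mol around the electronic barrier plus 13.9 kcal/mol took in at least four in five of these reactions: keep it for a further reaction. This reaction's own sum, 27.2 kcal/mol, misses the computed 27.1 kcal/mol by 0.1 kcal/mol: inside the margin. With the geometries unchanged, a better level, ωB97M-V/def2-TZVP, gives this step an electronic barrier of 21.2 kcal/mol.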